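`CC[N:3]1[CH2:9][CH2:8][C:4]1=O>>CC[N:3]=[C:4]=O.[CH2:9]=[CH2:8]`

`O=[C:4]1[CH2:8][CH2:9][N:3]1c1ccc(F)cc1>>O=[C:4]=[N:3]c1ccc(F)cc1.[CH2:8]=[CH2:9]`

The two reactions drawn here belong to one class: read from left to right, each is a [2+2] cycloreversion of a beta-lactam to an alkene and an isocyanate.

The single change between the two structures is the group on N3: the ethyl member carries an ethyl group on that nitrogen, and the 4-fluorophenyl member carries a 4-fluorophenyl group, a benzene ring attached through one carbon, with fluorine on the ring carbon opposite that attachment. Everything else in the two reactants is identical. Each reactant is a beta-lactam, a cyclic amide with a four-membered ring. Around that ring, N3 is bonded to C9, C9 to C8, C8 to C4, and C4 to N3; C4 carries the carbonyl oxygen, and C8 and C9 are methylene carbons. In both reactions C8-C4 breaks and C9-N3 breaks, and the ring comes apart into two molecules. C8-C9 rises to a double bond, and N3-C4 rises to a double bond. The varied group stands directly on a reacting atom: N3 loses its bond to C9, while the bond from N3 to the group itself stays intact. One product is ethene, made of C8 and C9 with their hydrogens. The other is an isocyanate, in which C4 is doubly bonded to N3 and to its oxygen, and N3 still bears the group of its member.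

A barrier means, for both members, the height above the reactant at its lowest located minimum; no lower barrier is named where the two lie within 1.0 kcal/mol; one set of geometries, from B3LYP-D3(BJ)/def2-SVP, serves both kinds of energy, and the harmonic frequencies come from there too; every barrier below is computed at B3LYP-D3(BJ)/def2-SVP in the gas phase; 298.15 K and 1 atm, ideal gas, are the conditions of the free energies.

In electronic energy, the ethyl member has a barrier of 58.6 kcal/mol and the 4-fluorophenyl member one of 58.4 kcal/mol: the two lie 0.2 kcal/mol apart, too close to call.

For the ethyl member the barrier in free energy is 54.6 kcal/mol, for the 4-fluorophenyl member it is 53.4 kcal/mol, a gap of 1.2 kcal/mol with the 4-fluorophenyl member as the lower.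

With the change of the kind of energy the ethyl member's barrier moves by -4.0 kcal/mol and the 4-fluorophenyl member's by -5.0 kcal/mol; taken as the 4-fluorophenyl member's barrier less the ethyl member's, the gap is -0.2 kcal/mol in electronic energy and -1.2 kcal/mol in free energy, a move of 1.0 kcal/mol.

Across 41 counted pairs of 32 reactions in this class, by size, the median move is 4.2 kcal/mol for a barrier and 0.6 kcal/mol for a gap, and eight gaps of ten move by 1.0 kcal/mol or less; of the 12 pairs whose gap is called in electronic energy, the order in free energy is the same in 8, the reverse in none and too close to call in 4; this pair is among those counted.

As for a further pair of this class, the gap in electronic energy stands for the gap in free energy, give or take 1.0 kcal/mol in eight cases of ten; against a gap's 0.6 kcal/mol, a barrier's own median move is 4.2 kcal/mol: twice as much or more; the 1.0 kcal/mol comes from the spread of the gaps' moves and says nothing of the error of the harmonic treatment.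

With 1.0 kcal/mol, the move of this pair's gap lies within the allowance of 1.0 kcal/mol; in electronic energy the two are too close to call; in free energy the 4-fluorophenyl member has the lower barrier.

How often such an estimate holds was counted on some computed cases of the class; for further cases it may hold less often.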